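A: Here are the two sides: `COC(=O)CC[CH2:7][c:2]1[n:1][o:8][c:3](=O)[o:6]1>>COC(=O)CC[CH2:7][N:1]=[C:2]=[O:6].O=[C:3]=[O:8]`. The forecaster thought the ring would come apart while C7 walked from C2 onto N1. The step drawn here, read from left to right, is a loss of carbon dioxide from a dioxazolone to an isocyanate (the Lossen type).

B: What stands on the ring?

A: The ring has five atoms. They are N1, O8, C3, O6 and C2, and C3 also carries a carbonyl oxygen outside the ring. The chain is joined to C2 through C7, and it ends in a methyl ester group.

B: Which bonds must change?

A: C7-C2, N1-O8 and C3-O6 break, and C7-N1 forms. Carbon dioxide leaves with C3 and O8. C2 stays bonded to N1 and O6 in the isocyanate, and C7 sits on N1 there.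

B: Did the ester group enter the forecaster's thinking?

A: The forecaster reasoned that the ester group was too remote to help or hinder the transition state. It assumed that the barrier would be essentially that of the parent ring with a simple alkyl substituent.

B: Where was the cost supposed to lie?

A: The forecaster argued that the price would lie in breaking N1-O8 and in pulling the alkyl group out of C7-C2 before C7-N1 was substantially made. It thought that a primary alkyl group should migrate less readily than an aryl group. It concluded that the barrier should sit in the range of thermal fragmentations that need heating.

B: And the geometry at the saddle point?

A: The forecaster expected N1-O8 to be well on its way to cleavage. It pictured C7 bridging C2 and N1. It concluded that the transition state would be neither reactant-like nor product-like but central.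

B: Then let us go to the calculation. What about the energies?

A: Energies are given in free energy (low modes after Grimme, 1 M) at ωB97M-V/def2-TZVP//B3LYP-D3(BJ)/def2-SVP in the gas phase, unless something else is named, and a barrier is counted from the reactant at its lowest located minimum. The step as a whole carries a -46.2 kcal/mol reaction energy in free energy (low modes after Grimme, 1 M) between the separate, relaxed molecules of the two sides at ωB97M-V/def2-TZVP//B3LYP-D3(BJ)/def2-SVP in the gas phase.

B: And the climb?

A: The step faces a barrier in free energy (low modes after Grimme, 1 M) above the reactant at its lowest located minimum at ωB97M-V/def2-TZVP//B3LYP-D3(BJ)/def2-SVP in the gas phase that comes to 39.7 kcal/mol. The blind forecast of 31.0 kcal/mol for the barrier in free energy (low modes after Grimme, 1 M) above the reactant at its lowest located minimum at ωB97M-V/def2-TZVP//B3LYP-D3(BJ)/def2-SVP in the gas phase lies 8.7 kcal/mol under the calculated value.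

B: How many stages does the path have?

A: The path has a single stage.

B: Take the new bond next.

A: The product carries a C7-N1 distance of 1.43 Å at the product end of the path. The optimised saddle point has a C7-N1 distance of 2.20 Å at the transition state. The forecast of 2.15 Å for C7-N1 is 0.05 Å shorter than the calculated value and counts as a hit.

B: Now the weak link of the ring.

A: The path starts from an N1-O8 distance of 1.41 Å at the reactant end of the path. The optimised saddle point has an N1-O8 distance of 1.94 Å at the transition state. The forecast of 1.85 Å for N1-O8 is 0.09 Å shorter than the calculated value and counts as a hit.

B: What of C7-C2 and C3-O6?

A: For the first of them the computed path has a C7-C2 distance of 1.48 Å at the reactant end of the path, and then a C7-C2 distance of 1.57 Å at the transition state. For the second it has a C3-O6 distance of 1.38 Å at the reactant end of the path, and then a C3-O6 distance of 2.20 Å at the transition state.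

B: What happens to the electrons on the ring oxygens?

A: Charges are IAO charges and bond orders are Wiberg bond orders in the IAO basis, at B3LYP-D3(BJ)/def2-SVP. The atom O6 carries a charge of -0.29 e on O6 at the reactant end of the path, and then a charge of -0.47 e on O6 at the transition state. The atom O8 carries a charge of -0.22 e on O8 at the reactant end of the path, and then a charge of -0.31 e on O8 at the transition state.

B: Compare the bonds that break.

A: The bond order of C3-O6 at the transition state, 0.16, is smaller than that of N1-O8, 0.34, and the bond order of C7-C2 at the transition state, 0.81, is larger than that of N1-O8, 0.34.

B: And the three ring bonds that head for double bonds?

A: Those show a C2-N1 bond order of 1.56 at the transition state, a C2-O6 bond order of 1.54 and an O8-C3 bond order of 1.68.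

B: How far has each of the four forming and breaking bonds come?

A: C7-N1 stands at 14% of its change in bond order, and C7-C2 stands at 21% of its change in bond order. N1-O8 stands at 66% of its change in bond order, and C3-O6 stands at 83% of its change in bond order. On average the four forming and breaking bonds stand at 46% of their change in bond order. The blind forecast that the transition state would be central holds: this is a central transition state.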